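Bonds to make in `[N-:6]=[N+:4]=[O:7].CCC[C:5]#[C:9]C>>CCC[c:5]1[n:6][n:4][o:7][c:9]1C`: O7-C9 forms at the oxygen end of nitrous oxide, N6-C5 forms at its terminal nitrogen, and no bond is drawn as breaking. O7-N4 drops to a single bond, and the C9-C5 triple bond drops to a double bond. Nitrous oxide is a chain of three atoms, N6 double-bonded to N4 and N4 double-bonded to O7, with the negative formal charge on N6 and the positive one on N4. Its partner is a six-carbon alkyne, the triple bond lying between C5 and C9, one carbon in from the end of the chain. Neither alkyne carbon carries hydrogen: C5 bears a propyl group and C9 a methyl group. The product holds a new five-membered ring of O7, N4, N6, C5 and C9, with no formal charge left on N4 or N6; C9 now bears oxygen and C5 bears nitrogen.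

For this reaction's class there is a card (the numbers of one class's reactions, counted together), made from 39 reactions that we computed ourselves; as drawn, each is a 1,3-dipolar cycloaddition of nitrous oxide to an alkyne; these reactions all pair nitrous oxide with a disubstituted alkyne. At ωB97M-V/def2-TZVP//B3LYP-D3(BJ)/def2-SVP in the gas phase, all energies are electronic; a barrier counts from the separated molecules. On the card the middle eight tenths of the barriers run from 27.3 kcal/mol to 30.2 kcal/mol, around a median of 29.0 kcal/mol. With each member left out in turn, the median of the others misses its barrier by 1.0 kcal/mol on the mean and comes within two kcal/mol for 95% of them. This reaction's own estimate, made without it, is 29.0 kcal/mol. 28.7 kcal/mol is the barrier from this reaction's own calculation. This reaction's barrier falls inside the span of eight of ten of the card's barriers. The estimate stands 0.3 kcal/mol too high, which is smaller than the 1.0 kcal/mol that the card errs by on the mean. At the saddle point, for O7-C9 the card's middle eight tenths run from 2.12 Å to 2.22 Å, the card's estimate is 2.18 Å, the calculated length 2.19 Å; for N6-C5 the card's middle eight tenths run from 1.98 Å to 2.07 Å, the card's estimate is 2.04 Å, the calculated length 2.03 Å.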